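The bonds to make and break can be read from the drawing `CC(C)(C)[B@H-:8](C)[N+:6](C)=[CH2:9]>>CC(C)(C)[B:8](C)[N:6](C)[CH3:9]`. H8-C9 forms and B8-H8 breaks, so H8 leaves boron and ends up on carbon. The step drawn here, read from left to right, is a hydride shift from boron to carbon in the Lewis adduct of a borane and an imine. The step starts from the Lewis adduct of the borane and the imine, and the B-N bond stays; the saddle point and the path are computed here for that adduct alone, in the gas phase.

On the left, B8 carries a tert-butyl group, a methyl group, H8 and N6, with a formal minus charge on boron. N6 carries a formal plus charge, a methyl group and the double bond to C9. On the right both charges are gone, B8 has three neighbours, and C9 has become a second methyl group on N6. C9-N6 drops to a single bond in the same step.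

Anyone planning around this step wants two things from a computed result. How high is the climb for H8 on its way from B8 to C9? And when somebody quotes the barrier, which number is meant, given that one saddle point can carry several?

For the numbers here, unless something else is named, barriers are counted from the reactant at its lowest located minimum and given in electronic energy, in the gas phase, at ωB97M-V/def2-TZVP//B3LYP-D3(BJ)/def2-SVP. Carrying H8 across then meets a 26.8 kcal/mol barrier above the reactant at its lowest located minimum, in electronic energy at ωB97M-V/def2-TZVP//B3LYP-D3(BJ)/def2-SVP in the gas phase. That is the bare figure, and a practical chemist goes on through the other kinds of energy, one at a time.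

The zero-point correction brings in a 25.2 kcal/mol barrier above the reactant at its lowest located minimum, in electronic energy with zero-point energy at ωB97M-V/def2-TZVP//B3LYP-D3(BJ)/def2-SVP in the gas phase. Next comes a 25.1 kcal/mol barrier above the reactant at its lowest located minimum, in enthalpy at ωB97M-V/def2-TZVP//B3LYP-D3(BJ)/def2-SVP in the gas phase. Then there is a 25.4 kcal/mol barrier above the reactant at its lowest located minimum, in free energy (harmonic, 1 atm) at ωB97M-V/def2-TZVP//B3LYP-D3(BJ)/def2-SVP in the gas phase.

The low-mode treatment after Grimme places each vibration's entropy between that of a harmonic oscillator and that of a free rotor, closer to the rotor the softer the vibration, and leaves zero-point energy and enthalpy harmonic. With that treatment the saddle point has a 25.3 kcal/mol barrier above the reactant at its lowest located minimum, in free energy (low modes after Grimme, 1 atm) at ωB97M-V/def2-TZVP//B3LYP-D3(BJ)/def2-SVP in the gas phase.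

The standard state is the last thing to change. Taken at the other standard state, the harmonic route gives a 25.4 kcal/mol barrier above the reactant at its lowest located minimum, in free energy (harmonic, 1 M) at ωB97M-V/def2-TZVP//B3LYP-D3(BJ)/def2-SVP in the gas phase. The low-mode route gives a 25.3 kcal/mol barrier above the reactant at its lowest located minimum, in free energy (low modes after Grimme, 1 M) at ωB97M-V/def2-TZVP//B3LYP-D3(BJ)/def2-SVP in the gas phase.

Now for where the step leads. The step has a reaction energy that comes to -28.8 kcal/mol between the minima at the two ends of the path, in electronic energy at B3LYP-D3(BJ)/def2-SVP in the gas phase. The step shows a reaction energy that comes to -28.8 kcal/mol between the minima at the two ends of the path, in electronic energy at ωB97M-V/def2-TZVP//B3LYP-D3(BJ)/def2-SVP in the gas phase.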